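Look at the reactant `c1cc(/[CH:2]=[CH:7]/[CH:6]=[CH:4]\[CH:9]=[CH2:8])ccn1` with me and read off what sits where. C2 carries a pyridyl ring and one hydrogen, while C8 at the other end of the chain is a plain methylene end. Between them run C7, C6, C4 and C9, each bearing one hydrogen. What has to happen to reach `c1cc([C@H:2]2[CH2:8][CH:9]=[CH:4][CH:6]=[CH:7]2)ccn1`? The bond C8-C2 forms, and so a ring closes. In the drawing C8-C9, C4-C6 and C7-C2 each drop to a single bond, whereas C9-C4 and C6-C7 each rise to a double bond. C2 ends up as the one stereocentre, still holding the pyridyl ring.

How high would you put the climb with nothing but the drawings? The forecaster reasoned that the chain must be bent away from its conjugated shape and the end carbons pyramidalised before the new bond pays anything back. It thought that the pyridyl ring would change the barrier only slightly, because any help from conjugation should be offset by the cost of pushing the substituted end into the forming ring. For the reaction energy the forecaster argued that a pi bond is traded for a sigma bond, which should release energy. It expected that release to be trimmed because the pyridyl ring would no longer be conjugated with the chain once C2 is saturated.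

Now you need a convention: the level is ωB97M-V/def2-TZVP//B3LYP-D3(BJ)/def2-SVP in the gas phase and the energies are given in electronic energy, unless something else is named; a barrier is counted from the reactant at its lowest located minimum. For this ring closure the calculation finds a barrier in electronic energy above the reactant at its lowest located minimum at ωB97M-V/def2-TZVP//B3LYP-D3(BJ)/def2-SVP in the gas phase that comes to 29.4 kcal/mol. On the height of the climb, the blind forecast of 29.0 kcal/mol for the barrier in electronic energy above the reactant at its lowest located minimum at ωB97M-V/def2-TZVP//B3LYP-D3(BJ)/def2-SVP in the gas phase lies 0.4 kcal/mol under the calculated value and counts as a hit. The blind forecast of -10.0 kcal/mol for the reaction energy in electronic energy between the separate, relaxed molecules of the two sides at ωB97M-V/def2-TZVP//B3LYP-D3(BJ)/def2-SVP in the gas phase lies 5.9 kcal/mol over the calculated value.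

What does the same saddle point look like in other kinds of energy? With zero-point energy, going from electronic energy to electronic energy with zero-point energy at B3LYP-D3(BJ)/def2-SVP in the gas phase moves the barrier, counted from the reactant at its lowest located minimum, by 0.3 kcal/mol, which counts as about the same. Next in line is a barrier in enthalpy above the reactant at its lowest located minimum at ωB97M-V/def2-TZVP//B3LYP-D3(BJ)/def2-SVP in the gas phase that comes to 28.4 kcal/mol. Then comes a barrier in free energy (harmonic, 1 atm) above the reactant at its lowest located minimum at ωB97M-V/def2-TZVP//B3LYP-D3(BJ)/def2-SVP in the gas phase that comes to 30.3 kcal/mol. Treating the low modes differently, you get a barrier in free energy (low modes after Grimme, 1 atm) above the reactant at its lowest located minimum at ωB97M-V/def2-TZVP//B3LYP-D3(BJ)/def2-SVP in the gas phase that comes to 30.2 kcal/mol. The standard state of a free energy for dissolved species is a fixed reference concentration in place of a fixed reference pressure. With that change made, the result is a barrier in free energy (low modes after Grimme, 1 M) above the reactant at its lowest located minimum at ωB97M-V/def2-TZVP//B3LYP-D3(BJ)/def2-SVP in the gas phase that comes to 30.2 kcal/mol.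

And from where do you count? There is a second starting point, and from it the computed path has a barrier in electronic energy above the minimum at the reactant end of the path at ωB97M-V/def2-TZVP//B3LYP-D3(BJ)/def2-SVP in the gas phase that comes to 21.4 kcal/mol.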